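How high is the barrier of this step, and from where is that number counted?

Let's begin with the drawing, since everything else hangs on it: `N#CC[N:6]=[N+:4]=[N-:3].Clc1cccc(C[C:2]#[CH:1])c1>>N#CC[n:6]1[n:4][n:3][c:2](Cc2cccc(Cl)c2)[cH:1]1`. On the left, N6 carries a cyanomethyl group and N3 is the terminal nitrogen of the azide. On the alkyne, C1 carries a hydrogen, and C2 carries a methylene linked to a chlorophenyl ring. Two bonds form, N6-C1 and N3-C2. The product holds a five-membered ring of three nitrogens and two carbons.

The step drawn here, read from left to right, is a 1,3-dipolar cycloaddition of an azide to an alkyne.

So what would one expect from the structures alone? The forecaster reasoned that neither partner was strongly polarized, so that orbital matching would be weak. It reasoned that the main cost would be bending both linear fragments and disrupting their pi systems. The forecaster expected the remote chlorine to stay almost silent. One would then expect a barrier close to that of a plain alkyl azide with a plain alkyne. The forecaster reasoned that the ring closure traded two pi bonds for two sigma bonds, and it expected a release of energy.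

Now we need a convention for the numbers: energies are given in electronic energy at ωB97M-V/def2-TZVP//B3LYP-D3(BJ)/def2-SVP in the gas phase and a barrier is counted from the separated molecules, unless something else is named.

The calculation finds a 19.2 kcal/mol barrier in electronic energy above the separated molecules at ωB97M-V/def2-TZVP//B3LYP-D3(BJ)/def2-SVP in the gas phase. The blind forecast of 24.0 kcal/mol for the barrier in electronic energy above the separated molecules at ωB97M-V/def2-TZVP//B3LYP-D3(BJ)/def2-SVP in the gas phase came out 4.8 kcal/mol too high.

That is one answer to your question, and the starting point can change. The two partners also form a complex at the reactant end of the path, and that minimum is a zero of its own. Counted from there, the same saddle point stands at a 22.4 kcal/mol barrier in electronic energy above the complex of the two partners at ωB97M-V/def2-TZVP//B3LYP-D3(BJ)/def2-SVP in the gas phase.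

How far apart do the two zeros lie? Counted from the complex of the two partners the barrier in electronic energy at B3LYP-D3(BJ)/def2-SVP in the gas phase is 4.9 kcal/mol higher than counted from the separated molecules. The depth of the complex is no sharp number here: in a double-zeta basis close partners borrow each other's basis functions, and that lowers both the complex and the transition state by a few kcal/mol against the separated molecules.

Next, keep the structures and change only the method. One set of structures, the saddle point and the minima on both sides as optimised at B3LYP-D3(BJ)/def2-SVP, gives a barrier in electronic energy above the separated molecules in the gas phase of 13.5 kcal/mol at B3LYP-D3(BJ)/def2-SVP, 19.4 kcal/mol at M06-2X/6-311+G(d,p), 17.8 kcal/mol at M06-2X/6-31G(d), 16.5 kcal/mol at PBE0-D3(BJ)/def2-TZVP and 19.2 kcal/mol at ωB97M-V/def2-TZVP.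

Now set each of these beside the level of the geometry. In electronic energy in the gas phase, the change from B3LYP-D3(BJ)/def2-SVP to M06-2X/6-31G(d)//B3LYP-D3(BJ)/def2-SVP raises the barrier, counted from the separated molecules, by 4.3 kcal/mol. Likewise, in electronic energy in the gas phase, the change from B3LYP-D3(BJ)/def2-SVP to M06-2X/6-311+G(d,p)//B3LYP-D3(BJ)/def2-SVP raises the barrier, counted from the separated molecules, by 5.9 kcal/mol. And in electronic energy in the gas phase, the change from B3LYP-D3(BJ)/def2-SVP to PBE0-D3(BJ)/def2-TZVP//B3LYP-D3(BJ)/def2-SVP raises the barrier, counted from the separated molecules, by 3.0 kcal/mol.

That leaves the place where the step leads. The step has a reaction energy that comes to -71.4 kcal/mol in electronic energy between the minima at the two ends of the path at ωB97M-V/def2-TZVP//B3LYP-D3(BJ)/def2-SVP in the gas phase. The same path shows a reaction energy that comes to -70.1 kcal/mol in electronic energy between the minima at the two ends of the path at B3LYP-D3(BJ)/def2-SVP in the gas phase. The separated molecules give a reaction energy that comes to -74.3 kcal/mol in electronic energy between the separate, relaxed molecules of the two sides at ωB97M-V/def2-TZVP//B3LYP-D3(BJ)/def2-SVP in the gas phase. The blind forecast of -57.0 kcal/mol for the reaction energy in electronic energy between the separate, relaxed molecules of the two sides at ωB97M-V/def2-TZVP//B3LYP-D3(BJ)/def2-SVP in the gas phase came out 17.3 kcal/mol too high.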